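What can be read off the drawings before any number is asked for? The acceptor is `C[C:7]#[N:1]`: a methyl group sits on C7, and C7 is tied to N1 by a triple bond. The hydrogen source is `C[CH2:6][CH3:8]`: C6 is the middle carbon, carrying a methyl group and H6, and its neighbour C8 is a terminal carbon carrying H8. The products are `C[CH:6]=[CH2:8]` and `C/[CH:7]=[N:1]/[H]`. Four bonds to hydrogen are involved. C6-H6 breaks and C8-H8 breaks on the hydrocarbon side. H6-C7 forms and H8-N1 forms on the nitrile side. C6-C8 rises to a double bond, and C7-N1 is drawn double in the product. The reacting atoms C6, H6, C7, N1, H8 and C8 close a ring of six in the transition state.

What would one guess from this alone? The forecaster reasoned that H6 sits on the weaker bond of the secondary carbon and goes to the electrophilic end of the cyano group, so that this transfer should have hydride character and start the change. It expected C6-H6 to stretch before H6-C7 is made. The forecaster thought that N1 would become basic only once density had been pushed onto it, so that the proton-like move of H8 should come afterwards. The forecaster pictured a single saddle point crossed in two stages. The forecaster argued that removing hydrogen from the alkane should cost more than the nitrile gives back, so that the transition state should be late. It expected a very high barrier, reasoning that the saturated partner would have no low-lying orbitals to offer.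

Each of these needs a number. Two conventions come in front: what follows is electronic energy at B3LYP-D3(BJ)/def2-SVP in the gas phase wherever nothing else is named, with each barrier counted from the complex of the two partners, and the bond orders are of Wiberg's kind, in the IAO basis.

Where do the two hydrogens stand at the reactant end of the stretch? The calculation gives that at 2% of the stretch of the path in which the bonds change the electronic energy at B3LYP-D3(BJ)/def2-SVP in the gas phase is 18.4 kcal/mol above the complex of the two partners, with H6-C7 at 1.95 Å (bond order 0.04), H8-N1 at 1.83 Å (0.06), C6-H6 at 1.10 Å (0.91), C8-H8 at 1.10 Å (0.89).

How high is the top? The calculation gives a 51.9 kcal/mol barrier in electronic energy above the complex of the two partners at B3LYP-D3(BJ)/def2-SVP in the gas phase. On the same geometry it gives a 61.3 kcal/mol barrier in electronic energy above the complex of the two partners at ωB97M-V/def2-TZVP//B3LYP-D3(BJ)/def2-SVP in the gas phase. On the height, the blind forecast of 66.0 kcal/mol for the barrier in electronic energy above the complex of the two partners at B3LYP-D3(BJ)/def2-SVP in the gas phase came out 14.1 kcal/mol too high.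

Where on the path does that top lie? According to the calculation, the transition state comes at 54% of the stretch of the path in which the bonds change. On its position, the blind forecast that the transition state would be late does not hold: judged by how far the bond changes have come, the transition state is central.

Do the two hydrogens leave the hydrocarbon separately? The calculation finds that along the path C6-H6 and C8-H8 change together. For the handover of H6 itself, C6-H6 is half changed at 51% of the stretch of the path in which the bonds change, and H6-C7 is half changed at 51% of that stretch. On the sequence, the blind forecast that C6-H6 would change before H6-C7 along the path stays open: the calculation does not settle it. On the form of the path, the forecast that the path would run in two stages does not hold: the path has a single stage.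

Where do the two hydrogens stand at the product end of the stretch? The calculation gives that at 98% of the stretch of the path in which the bonds change the electronic energy at B3LYP-D3(BJ)/def2-SVP in the gas phase is 30.7 kcal/mol above the complex of the two partners, with H6-C7 at 1.10 Å (bond order 0.87), H8-N1 at 1.03 Å (0.86), C6-H6 at 1.87 Å (0.06), C8-H8 at 1.93 Å (0.05).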